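`CCC[C:7](c1ccccc1)=[O+:1][BH3-:4]`

A new bond, H4-C7, has to be made and the bond B4-H4 has to be broken in `CCC[C:7](c1ccccc1)=[O+:1][BH3-:4]>>CCC[C@H:7](c1ccccc1)[O:1][BH2:4]`. The step drawn here, read from left to right, is a hydride shift from boron to carbon in the Lewis adduct of a borane and a carbonyl compound. On the left stands a single molecule that carries two formal charges. Its centre is C7, the carbonyl carbon, which holds a phenyl ring and a straight propyl chain and is drawn with a double bond to O1. O1 carries the formal plus charge and is also bonded to B4. B4 carries the formal minus charge and three hydrogens, and H4 is one of those three. On the right stands a single molecule as well, with no formal charge on any atom. H4 passes from B4 to C7, and C7-O1 drops to a single bond. C7 now has four different partners: the former H4, O1, the phenyl ring and the propyl chain. The product has a stereocentre at C7, drawn with one definite configuration. O1 has two single bonds, one to C7 and one to B4. B4 has two hydrogens remaining and three bonds in all. By reaction energy is meant the difference between the reactant and the product, each at its lowest located minimum; one set of geometries, optimised at B3LYP-D3(BJ)/def2-SVP, serves both levels; all energies are electronic energies in the gas phase. The reaction energy of this step is -32.9 kcal/mol at M06-2X/def2-TZVP, -31.1 kcal/mol at ωB97M-V/def2-TZVP, a shift of +1.8 kcal/mol. In this class, with 253 steps counted, shifts run from +1.8 kcal/mol to +2.6 kcal/mol in eight cases of ten, with a median of +2.2 kcal/mol; among those counted, this step lies at the lower end of that span. For a further step in this class, the estimate of the reaction energy at ωB97M-V/def2-TZVP is the value at M06-2X/def2-TZVP plus 2.2 kcal/mol, usually to within 0.4 kcal/mol (how far that span reaches from its median); such a margin covers the move from one level to the other and says nothing of the error left at the second. On this step: -32.9 kcal/mol plus 2.2 kcal/mol gives -30.7 kcal/mol, against -31.1 kcal/mol at ωB97M-V/def2-TZVP; the two values lie 0.4 kcal/mol apart, inside the margin.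

How often such an estimate holds was counted on some computed cases of the class; for further cases it may hold less often.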